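`C[O:6][C@@H:3](C)[CH2:2][O:5]N`

A ring of four reacting atoms at the saddle point, C2, C3, O5 and O6, carries all the bond changes of the step `C[O:6][C@@H:3](C)[CH2:2][O:5]N>>C[O:6][CH2:2][C@@H:3](C)[O:5]N`. Two carbon-oxygen bonds form and two carbon-oxygen bonds break: this pattern the step shares with the other members of its class, steps that start from one molecule, all from two public data sets, all recomputed at one level. The sorting looks at the changing bonds and at which of them share an atom, at nothing beyond in the molecule; the members hold up to 9 non-hydrogen atoms. The reactant `C[O:6][C@@H:3](C)[CH2:2][O:5]N` is an open chain of three carbon atoms with no formal charge on any atom. C2, a methylene carbon, is bonded to C3 and to O5. O5 is bonded in turn to the nitrogen of an amino group, and this oxygen and nitrogen form an aminooxy group at the end of the chain. C3 is a stereocentre: beside C2 it carries one hydrogen, a methyl group and O6. O6 also bears a methyl group, which completes a methoxy group on C3. At C3, C3-O6 breaks and C3-O5 forms. At C2, C2-O5 breaks and C2-O6 forms. In the product `C[O:6][CH2:2][C@@H:3](C)[O:5]N`, the new C2-O6 bond gives C2 the methoxy group, and the new C3-O5 bond gives C3 the aminooxy group, next to its hydrogen and methyl group. One level throughout, B3LYP-D3(BJ)/def2-SVP, gas phase, geometries and harmonic frequencies included; in this class one molecule passes through the saddle point; each barrier is taken from the minimum at the reactant end of the path. At absolute zero the vibrations still hold energy, the zero-point energy; its change up to the saddle point corrects the electronic barrier. With zero-point energy the barrier of this step reads 74.9 kcal/mol, in electronic energy 78.7 kcal/mol: they differ by the correction, -3.8 kcal/mol. In the 127 steps counted for this class the median correction is -3.4 kcal/mol, four in five from -4.2 kcal/mol to -2.8 kcal/mol; this step's correction lies inside that range. An estimate for a further step of the class: its electronic barrier with 3.4 kcal/mol taken off, give or take 0.8 kcal/mol; at least four counted steps in five bear that out. Applied here the rule yields 75.3 kcal/mol, the calculation 74.9 kcal/mol; that leaves 0.4 kcal/mol, which is inside the margin.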